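`FC(F)(F)[C:3]#[N+:5][S-:1].FC(F)(F)[C:7]#[CH:4]`

Read the groups on the reacting atoms straight off the drawing. A trifluoromethyl group sits on C3, the carbon of the nitrile sulfide `FC(F)(F)[C:3]#[N+:5][S-:1]`, and a second trifluoromethyl group sits on C7, one of the two carbons of the alkyne `FC(F)(F)[C:7]#[CH:4]`. C4, the other alkyne carbon, carries one hydrogen and nothing else. N5 stands between C3 and S1 and carries no group of its own; it bears the formal positive charge. S1 is the end atom of that chain, bonded to N5 alone, and it bears the formal negative charge. The whole reaction is `FC(F)(F)[C:3]#[N+:5][S-:1].FC(F)(F)[C:7]#[CH:4]>>FC(F)(F)[c:3]1[n:5][s:1][cH:4][c:7]1C(F)(F)F`. As drawn, from left to right, this step is a 1,3-dipolar cycloaddition of a nitrile sulfide to an alkyne.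

Two molecules go in and one comes out. Two bonds form. C3-C7 joins the carbon of the nitrile sulfide to the alkyne carbon that holds the trifluoromethyl group, and S1-C4 joins the sulfur to the alkyne carbon that holds the hydrogen. Both ends of C3-C7 therefore carry a trifluoromethyl group, and neither end of S1-C4 carries one. No bond breaks as drawn. C3-N5 is a triple bond on the left and stands on the right as a bond of the ring; C7-C4, also triple on the left, stands on the right as a bond of the ring too.

The product `FC(F)(F)[c:7]1[cH:4][s:1][n:5][c:3]1C(F)(F)F` is a five-membered ring of one sulfur, one nitrogen and three carbons. Going round it from the sulfur, the atoms run S1, N5, C3, C7, C4 and back to S1. The nitrogen-sulfur link of the nitrile sulfide is carried over into the ring. The two trifluoromethyl groups end up on neighbouring ring carbons, C3 and C7, and the one ring hydrogen stays on C4, next to S1. Nothing is lost on the way: every atom of both starting molecules is still there in the product.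

A bond's progress is the share made of its change in Wiberg bond order from end to end of the path; the energies, electronic, in the gas phase, at B3LYP-D3(BJ)/def2-SVP, count from the complex of the two partners. The barrier comes to 7.8 kcal/mol, the reaction energy to -88.5 kcal/mol. At the saddle point C3-C7 measures 2.40 Å (bond order 0.20) and S1-C4 measures 2.75 Å (bond order 0.22). On the mean the two forming bonds have come 17% of their way at the saddle point; the 205 steps of its class computed alike show a median of 18%, eight of ten between 16% and 20%: this step lies at the lower edge of that span, within a point of its end. Cut in two at their median reaction energy, -75.4 kcal/mol, these steps part so: the more downhill half has its saddle points at a median of 17%, the other half at 19%: in this class the bonds have come less far at the saddle points of the more downhill steps; this step is of the more downhill half. Three classes computed alike, in the order of their median reaction energies, each with that median and with the median of how far the bonds have come at its saddle points: this step's own class, 205 steps: -75.4 kcal/mol, 18%; 434 steps of the kind a 1,3-dipolar cycloaddition of an azide to an alkene: -21.0 kcal/mol, 35%; 73 steps of the kind a 1,5-shift of an acyl group between the two oxygens of an enol ester of a 1,3-dicarbonyl compound: +0.3 kcal/mol, 50%. On a next step of this step's class allow for 2 points to either side of the class's median: eight of ten or more of its steps lie within that; less far the more downhill that next step is. With the geometries unchanged, a better level, ωB97M-V/def2-TZVP, gives this step a reaction energy of -97.9 kcal/mol. At ωB97M-V/def2-TZVP the median reaction energy for this step's class would be about -83 kcal/mol in place of -75.4 kcal/mol.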